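`COC(OC)[C:7](=[O:6])[CH2:9][Si:5](C)(C)C`

A trimethylsilyl group sits on the methylene carbon C9, and next to C9 stands the carbonyl group of C7 and O6, in `COC(OC)[C:7](=[O:6])[CH2:9][Si:5](C)(C)C>>COC(OC)[C:7]([O:6][Si:5](C)(C)C)=[CH2:9]`. The step drawn here, read from left to right, is a 1,3-shift of a silyl group from carbon to oxygen.

What is the molecule on the left? `COC(OC)[C:7](=[O:6])[CH2:9][Si:5](C)(C)C` is a ketone. Its carbonyl carbon C7 is double-bonded to O6 and carries two carbon neighbours: C9 and a dimethoxymethyl group, whose carbon bears one hydrogen and two methoxy groups. C9 carries two hydrogens, and Si5 carries three methyl groups alongside its bond to C9.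

What is the molecule on the right? `[CH2:9]=[C:7]([O:6][Si:5](C)(C)C)C(OC)OC` is a silyl enol ether. Here C9 is the methylene end of a carbon-carbon double bond, and O6 bridges C7 and Si5.

Which bonds are new, and which are gone? Si5-O6 forms and Si5-C9 breaks: the silicon passes from C9 to O6. C9-C7 rises to a double bond, and C7-O6 drops to a single bond.

Reaction energies are differences between the reactant and the product, each at its lowest located minimum; the geometries come from B3LYP-D3(BJ)/def2-SVP and stay the same at both levels; the energies are electronic, in the gas phase.

This step's reaction energy reads -7.2 kcal/mol at B3LYP-D3(BJ)/def2-SVP and -9.8 kcal/mol at ωB97M-V/def2-TZVP: a shift of -2.6 kcal/mol.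

Among the 203 steps counted for this class, the median shift is -1.8 kcal/mol and eight of ten fall between -2.6 kcal/mol and -0.4 kcal/mol; this step, one of those counted, lies at the lower end of that span.

As to a further step of the class, its reaction energy at B3LYP-D3(BJ)/def2-SVP less 1.8 kcal/mol stands for the one at ωB97M-V/def2-TZVP, give or take 1.4 kcal/mol, that span's farthest reach from its median; the margin tells how well the one level can stand in for the other in this class, not how accurate either is.

Applied to this step, the rule turns -7.2 kcal/mol into -9.0 kcal/mol (less 1.8 kcal/mol), where ωB97M-V/def2-TZVP gives -9.8 kcal/mol; the two values lie 0.8 kcal/mol apart, inside the margin.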